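One saturated carbon carries a trimethoxysilyl group, a vinyl group, a cyanate group bound through its oxygen, and one hydrogen: `CO[Si](OC)(OC)[C@H:8]([CH:5]=[CH2:3])[O:4][C:2]#[N:6]>>CO[Si](OC)(OC)/[CH:8]=[CH:5]/[CH2:3][N:6]=[C:2]=[O:4]`. The step drawn here, read from left to right, is a [3,3]-sigmatropic rearrangement of an allylic cyanate or thiocyanate to an isocyanate or isothiocyanate. The reactant `CO[Si](OC)(OC)[C@H:8]([CH:5]=[CH2:3])[O:4][C:2]#[N:6]` is an allylic cyanate in which that carbon is C8, a stereocentre as drawn. Three methoxy groups sit on the silicon atom, which is bonded directly to C8. Next to C8 stands C5, which bears one hydrogen and is doubly bonded to C3, the methylene end of the vinyl group. On the other side of C8 lies O4, joined by a single bond to C2, and C2 is triply bonded to N6, the nitrogen at the end of the cyano group. N6 carries no other substituent, and C3 carries two hydrogens. The chain N6, C2, O4, C8, C5, C3 holds every reacting atom, and at the saddle point these atoms form a ring of six atoms. Between the two ends of that chain, N6-C3 forms, while O4-C8 breaks. Four further bonds change order in the same step: C2-O4 rises to a double bond, C8-C5 rises to a double bond, C5-C3 drops to a single bond, and N6-C2 drops to a double bond. The product `CO[Si](OC)(OC)/[CH:8]=[CH:5]/[CH2:3][N:6]=[C:2]=[O:4]` is an isocyanate with a new carbon-nitrogen bond at the methylene C3, a C2 that holds double bonds to both N6 and O4, and an alkene in which C8 retains the trimethoxysilyl group and one hydrogen. The new double bond between C8 and C5 is drawn trans, and C8 is no stereocentre in it. The geometries come from B3LYP-D3(BJ)/def2-SVP; the barriers, electronic energies in the gas phase, count from the reactant at its lowest located minimum. At B3LYP-D3(BJ)/def2-SVP this step's barrier is 11.9 kcal/mol, at ωB97M-V/def2-TZVP 16.0 kcal/mol: a move by +4.1 kcal/mol. Its class, 165 steps computed alike, has a median of +5.1 kcal/mol for that change, with eight of ten from +4.1 kcal/mol to +6.9 kcal/mol: this step lies at the lower edge of that span. What to allow for on a next step of this class computed alike: 1.8 kcal/mol around the barrier at B3LYP-D3(BJ)/def2-SVP with the class's median added, as in eight of ten or more of these steps. For this step the sum is 17.0 kcal/mol and the barrier at ωB97M-V/def2-TZVP 16.0 kcal/mol: 1.0 kcal/mol apart, within the allowance.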